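`COC(=O)CC[C:7](=[O:6])[CH2:8][SiH3:2]>>COC(=O)CC[C:7]([O:6][SiH3:2])=[CH2:8]`

`c1cc(C[C:7](=[O:6])[CH2:8][SiH3:2])ccn1>>c1cc(C[C:7]([O:6][SiH3:2])=[CH2:8])ccn1`

As drawn, from left to right, either reaction is a 1,3-shift of a silyl group from carbon to oxygen.

The single change between the two structures is one group: a (methoxycarbonyl)methyl group in the (methoxycarbonyl)methyl member, a 4-pyridyl group in the 4-pyridyl member. Each reactant is a ketone whose carbonyl carbon C7 bears the oxygen O6 and two carbon arms. One arm is the methylene C8, which holds the silyl group through the silicon Si2. The other arm begins with an unlabelled methylene, and the varied group stands on that methylene. One methylene thus separates the varied group from C7, and the group sits on no reacting atom and next to none. In the (methoxycarbonyl)methyl member, this group is a further methylene joined to a methyl ester. In the 4-pyridyl member, it is a six-membered pyridine ring, attached through the carbon opposite the ring nitrogen. In both reactions, Si2-O6 forms and Si2-C8 breaks. C8-C7 rises to a double bond, and C7-O6 drops to a single bond. Each product is a silyl enol ether: C8 is a terminal methylene doubly bonded to C7, and O6 links C7 to Si2. The ester group and the pyridine ring stand unchanged in their products.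

Both members' barriers are counted from the reactant at its lowest located minimum; which barrier is the lower is said only for gaps over 1.0 kcal/mol; the numbers compared are electronic energies in the gas phase; both levels use one set of geometries, optimised at B3LYP-D3(BJ)/def2-SVP.

At B3LYP/def2-SVP the barrier is 32.7 kcal/mol for the (methoxycarbonyl)methyl member and 30.7 kcal/mol for the 4-pyridyl member; between the two lies a gap of 2.0 kcal/mol, the 4-pyridyl member being the lower.

At B3LYP-D3(BJ)/def2-SVP the calculation gives 32.2 kcal/mol for the (methoxycarbonyl)methyl member and 33.2 kcal/mol for the 4-pyridyl member: 1.0 kcal/mol apart, and so too close to call.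

Going from B3LYP/def2-SVP to B3LYP-D3(BJ)/def2-SVP, the barrier of the (methoxycarbonyl)methyl member moves by -0.5 kcal/mol, that of the 4-pyridyl member by +2.5 kcal/mol; the gap between the two, counted as the 4-pyridyl member's barrier less the (methoxycarbonyl)methyl member's, changes from -2.0 kcal/mol to +1.0 kcal/mol, by 3.0 kcal/mol.

Over 196 counted pairs, made of 185 reactions of this class, a single barrier moves by a median of 0.7 kcal/mol, the gap of a pair by a median of 0.5 kcal/mol, signs left aside; eight of ten gaps stay within 1.2 kcal/mol; where the gap is called at B3LYP/def2-SVP, in 139 pairs, the order holds at B3LYP-D3(BJ)/def2-SVP in 109, turns in 2 and is too close to call in 28; the count takes in this pair too.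

For a further pair of this class, the estimate of the gap at B3LYP-D3(BJ)/def2-SVP is the gap at B3LYP/def2-SVP, to within 1.2 kcal/mol in eight cases of ten; the barriers themselves move somewhat further: 0.7 kcal/mol in the median against 0.5 kcal/mol, less than twice as far; these numbers leave aside how near either level comes to the truth.

With 3.0 kcal/mol, the move of this pair's gap lies beyond the allowance of 1.2 kcal/mol; the 4-pyridyl member has the lower barrier at B3LYP/def2-SVP; at B3LYP-D3(BJ)/def2-SVP the two are too close to call.

How often such an estimate holds was counted on some computed cases of the class; for further cases it may hold less often.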